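Question: for the addition of `CC(N)=O` across the terminal double bond of `C=C=C=C`, how high is the barrier at each level applied to the optimised structures?

Start from the structures as drawn. In `C[C:4](=O)[NH2:7]`, C4 is a carbonyl carbon that carries a methyl group, a doubly bonded oxygen and the amino nitrogen N7. In `C=C=[C:6]=[CH2:8]`, C8 is a terminal methylene carbon, and its neighbour C6 is an inner carbon of a chain of three cumulated double bonds. The product `C=C=[C:6]([C:4](C)=O)[CH2:8][NH2:7]` has the acetyl group on C6 and the amino group on C8, while the remaining two double bonds of the chain are still in place.

Reading reactants against product names the bonds involved. C4-N7 breaks, which separates the acetyl carbon from its nitrogen. C4-C6 forms, and N7-C8 forms. C8-C6 drops to a single bond. The four atoms C4, N7, C8 and C6 are the only ones whose bonding changes, and at the saddle point the reacting atoms form a ring of four atoms.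

The saddle point and the minima were optimised at B3LYP-D3(BJ)/def2-SVP in the gas phase; all other levels are single points on those structures. Two things are open. How high is the barrier at each level? By how much does each of the other levels differ from the geometry's own?

A convention comes before any energy: what follows is electronic energy at B3LYP-D3(BJ)/def2-SVP in the gas phase wherever nothing else is named, with each barrier counted from the separated molecules. The calculation at the geometry's own level finds a barrier of 48.6 kcal/mol in electronic energy above the separated molecules at B3LYP-D3(BJ)/def2-SVP in the gas phase. With the dispersion term left out, the result is a barrier of 54.2 kcal/mol in electronic energy above the separated molecules at B3LYP/def2-SVP//B3LYP-D3(BJ)/def2-SVP in the gas phase. The next single point yields a barrier of 52.3 kcal/mol in electronic energy above the separated molecules at M06-2X/def2-TZVP//B3LYP-D3(BJ)/def2-SVP in the gas phase. The remaining level has a barrier of 51.7 kcal/mol in electronic energy above the separated molecules at ωB97M-V/def2-TZVP//B3LYP-D3(BJ)/def2-SVP in the gas phase.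

Now the shifts, in the same order of levels. As for the dispersion term, at B3LYP-D3(BJ)/def2-SVP, in electronic energy, the D3(BJ) dispersion term lowers the barrier, counted from the separated molecules, by 5.5 kcal/mol. Going from B3LYP-D3(BJ)/def2-SVP to M06-2X/def2-TZVP//B3LYP-D3(BJ)/def2-SVP, in electronic energy in the gas phase, raises the barrier, counted from the separated molecules, by 3.7 kcal/mol. Going from B3LYP-D3(BJ)/def2-SVP to ωB97M-V/def2-TZVP//B3LYP-D3(BJ)/def2-SVP, in electronic energy in the gas phase, raises the barrier, counted from the separated molecules, by 3.1 kcal/mol.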